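I start with what both reactions share. Each has a sulfur carrying a methyl group and an oxygen, and a two-carbon chain running from that sulfur to an aryl ring. The 3-chlorophenyl member, with labels on the reacting atoms, is `C[S@:7](=[O:3])[CH2:4][CH2:1]c1cccc(Cl)c1>>C[S:7][OH:3].Clc1cccc([CH:1]=[CH2:4])c1`. The 2-methoxyphenyl member carries the same labels: `COc1ccccc1[CH2:1][CH2:4][S@@:7](C)=[O:3]>>COc1ccccc1[CH:1]=[CH2:4].C[S:7][OH:3]`.

I read off the drawing. O3 takes H1 from C1. H1-O3 forms, H1-C1 breaks and C4-S7 breaks. C1-C4 rises to a double bond, and O3-S7 drops to a single bond. In the 3-chlorophenyl member, the sulfur leaves with O3 and H1 as `CSO`, and the two chain carbons stay on the ring as `C=Cc1cccc(Cl)c1`.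

Now the one change. The aryl group differs, and everything else is shared. That group sits on C1. C1 is a reacting atom: it gives up H1 and ends doubly bonded to C4. The change therefore stands directly on an atom that loses a bond.

I have four questions. What happens to the barrier? What happens at H1-C1, the bond on the substituted carbon? Does anything reach H1-O3 and C4-S7? Where does the step end?

The barrier comes first, and I need a convention for it: energies are given in electronic energy at ωB97M-V/def2-TZVP//B3LYP-D3(BJ)/def2-SVP in the gas phase, unless something else is named, and a barrier is counted from the reactant at its lowest located minimum. For the two members, going from the 2-methoxyphenyl member to the 3-chlorophenyl member lowers the barrier in electronic energy above the reactant at its lowest located minimum at ωB97M-V/def2-TZVP//B3LYP-D3(BJ)/def2-SVP in the gas phase by 2.8 kcal/mol, from 36.6 kcal/mol to 33.8 kcal/mol.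

Now each transition state. I fix my terms for how far a bond has come: charges are IAO charges and bond orders are Wiberg bond orders in the IAO basis, at B3LYP-D3(BJ)/def2-SVP. I begin with H1-C1, the bond on the carbon that carries the group. I read it beside H1-O3, the bond that receives the same hydrogen. At the transition state of the 3-chlorophenyl member, H1-C1 and H1-O3 are about equally far along. I turn to the other member. At the transition state of the 2-methoxyphenyl member, H1-C1 and H1-O3 are about equally far along.

Where on the path do these saddle points stand? The transition state is central in both members.

Next comes C4-S7, the bond to the departing sulfur. I line up its distance with the other distances and with the charges on the reacting atoms. The two members are about the same in the H1-O3 distance, the H1-C1 distance, the C4-S7 distance, the charge on H1, the charge on C1, the charge on C4, the charge on S7 and the charge on O3, all at the transition state. I take that as the finding and move on.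

Now the far end of the step, with the products apart. The reaction energy in electronic energy between the separate, relaxed molecules of the two sides at ωB97M-V/def2-TZVP//B3LYP-D3(BJ)/def2-SVP in the gas phase for the 3-chlorophenyl member, 17.7 kcal/mol, is lower than that for the 2-methoxyphenyl member, 20.0 kcal/mol.

One question remains. What does the barrier look like with the energies from the geometry calculation itself? The barrier in electronic energy above the reactant at its lowest located minimum at B3LYP-D3(BJ)/def2-SVP in the gas phase for the 3-chlorophenyl member, 23.5 kcal/mol, is lower than that for the 2-methoxyphenyl member, 25.2 kcal/mol.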